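Notes to self on a vinyl shift coupled to a proton shift. What the forecaster could see: the two drawn structures, the list of bonds that change, the level and the medium. What it could not see: any number from the calculation.

The reactant is `C=CC(C)(O)C(N)C=O` and the product is `C=CC(O)C(N)C(C)=O`; with labels the whole step is `C=[CH:7][C:3](C)(C(N)[CH:8]=[O:1])[OH:9]>>C=[CH:7][CH:8](C(N)[C:3](C)=[O:9])[OH:1]`. Reading the drawings: in the reactant C3 carries the vinyl carbon C7, a methyl group and the hydroxyl group made of O9 and H9, and the aldehyde group is made of C8 and O1. In the product C7 sits on C8, the former H9 sits on O1, and C3 is a ketone carbon. So C8-C7 forms, O1-H9 forms, C3-C7 breaks and O9-H9 breaks. C3-O9 rises to a double bond and C8-O1 drops to a single bond. The reacting atoms make a ring of six atoms at the saddle point.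

Now the forecast. The forecaster reasoned that moving a carbon group between two carbons in a neutral molecule should be costly. It argued that C3-C7 would have to be broken to a considerable degree while the new bond to C8 would be only partly made. The forecaster thought the vinyl pi system could help a little while bridging, but it expected no strongly stabilised charge anywhere. The forecaster judged the product side to be the more stable one, and it expected this to pull the transition state only weakly toward the reactant. Its guess for the position was therefore expected to be central. The forecaster pictured C3-C7 as stretched and the proton as roughly shared between the two oxygens.

Next, what the calculation gives for the geometry. The saddle point shows 1.88 Å for C8-C7 and 1.51 Å for O1-H9 and 2.05 Å for C3-C7 and 1.05 Å for O9-H9 at the transition state. A note on definitions for what comes next: the charges are IAO charges and the bond orders are of Wiberg's kind, in the IAO basis, at B3LYP-D3(BJ)/def2-SVP on the data set's geometries. For the two carbon-carbon bonds the calculation gives this: C3-C7 has made 59% of its change in bond order at the transition state, and C8-C7 has made 54% of its change in bond order. For the two bonds to the proton: O9-H9 has made 25% of its change in bond order, and O1-H9 has made 24% of its change in bond order. Over all four, the four forming and breaking bonds have made 40% of their change in bond order on average. The calculation also gives a synchronicity of 0.74 at the transition state.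

For the energies I need the convention: energies are given in electronic energy at B3LYP-D3/TZVP in the gas phase, unless something else is named, and a barrier is counted from the reactant as the data set optimised it on its own. The energies are the RGD1 data set's own, at B3LYP-D3/TZVP; the set assigned the saddle point to this reaction with a trained classifier and reports no path followed from it at a DFT level; bond orders and charges are ours, at B3LYP-D3(BJ)/def2-SVP on the data set's geometries. The calculation gives a barrier of 58.4 kcal/mol in electronic energy at B3LYP-D3/TZVP in the gas phase (above the reactant as the data set optimised it on its own). Between the two sides it gives a reaction energy of -3.7 kcal/mol in electronic energy at B3LYP-D3/TZVP in the gas phase (between the molecules of the two sides, each as the data set optimised it on its own). For the way back it gives a 62.0 kcal/mol reverse barrier in electronic energy at B3LYP-D3/TZVP in the gas phase (above the product as the data set optimised it on its own).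

Verdicts, item by item. On the height: the blind forecast of 38.0 kcal/mol for the barrier in electronic energy at B3LYP-D3/TZVP in the gas phase (above the reactant as the data set optimised it on its own) came out 20.4 kcal/mol too low. On where the saddle point lies: the blind forecast that the transition state would be central holds: this is a central transition state. On the breaking carbon-carbon bond: the blind forecast of 2.20 Å for C3-C7 at the transition state came out 0.15 Å too long, which counts as a hit. On the proton: the forecast of 1.25 Å for O1-H9 came out 0.26 Å too short.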